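`[H]/[N:4]=[C:8](\ON)[O:2][CH3:6]`

Look at the ring in which everything happens: at the saddle point the reacting atoms C6, O2, C8 and N4 form a ring of four atoms. You can read the step straight off the drawn structures. In the reactant `[H]/[N:4]=[C:8](\ON)[O:2][CH3:6]` the methyl carbon C6 hangs on O2, O2 is bonded to C8, and C8 carries a double bond to N4, which also bears a hydrogen. In the product `NO[C:8]([NH:4][CH3:6])=[O:2]` the methyl group sits on nitrogen. What has to change? C6-O2 breaks. C6-N4 forms. C8-O2 rises to a double bond. C8-N4 drops to a single bond. The group made of oxygen and an amino nitrogen stays on C8 throughout and takes no part.

So the methyl group travels from one neighbour of C8 to the other, and C8 itself keeps all its partners. Now you want an energy for that passage, and here you must be careful about what an energy means. For everything I quote, the level is B3LYP-D3(BJ)/def2-SVP in the gas phase and the energies are given in electronic energy, unless something else is named; a barrier is counted from the minimum at the reactant end of the path. The saddle point and the minima on both sides were optimised there, and each further level is a single point on those structures.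

How high is the barrier for this methyl shift, and what does each level make of it? Here are the three answers side by side: keeping the structures of the saddle point and of the minima on both sides as B3LYP-D3(BJ)/def2-SVP gave them, the barrier in electronic energy above the minimum at the reactant end of the path in the gas phase is 56.0 kcal/mol at B3LYP-D3(BJ)/def2-SVP, 61.9 kcal/mol at M06-2X/def2-TZVP and 57.1 kcal/mol at ωB97M-V/def2-TZVP.

And what about the two ends of the path? On its own structures the geometry's level returns a reaction energy in electronic energy between the minima at the two ends of the path at B3LYP-D3(BJ)/def2-SVP in the gas phase that comes to -27.5 kcal/mol. The next level on your list yields a reaction energy in electronic energy between the minima at the two ends of the path at M06-2X/def2-TZVP//B3LYP-D3(BJ)/def2-SVP in the gas phase that comes to -24.8 kcal/mol. From the remaining one you get a reaction energy in electronic energy between the minima at the two ends of the path at ωB97M-V/def2-TZVP//B3LYP-D3(BJ)/def2-SVP in the gas phase that comes to -26.0 kcal/mol.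

Now set each barrier against that of the geometry's own level, in the same order. What is the shift for the one? The calculation finds that going from B3LYP-D3(BJ)/def2-SVP to M06-2X/def2-TZVP//B3LYP-D3(BJ)/def2-SVP, in electronic energy in the gas phase, raises the barrier, counted from the minimum at the reactant end of the path, by 5.8 kcal/mol. And for the other? There, going from B3LYP-D3(BJ)/def2-SVP to ωB97M-V/def2-TZVP//B3LYP-D3(BJ)/def2-SVP, in electronic energy in the gas phase, raises the barrier, counted from the minimum at the reactant end of the path, by 1.1 kcal/mol.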